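Look at the reaction on the board, and start with the groups: `Fc1c(F)c(F)c([C:3]([CH:6]=[C:8]=[O:4])=[O:2])c(F)c1F.FC(F)(F)[CH:9]=[O:5]>>Fc1c(F)c(F)c([C:3]2=[CH:6][C:8](=[O:4])[O:5][C@H:9](C(F)(F)F)[O:2]2)c(F)c1F`. What sits on the reacting atoms? On the left you have two molecules. In one of them, C3 is a ketone carbon, double-bonded to O2, and it carries a pentafluorophenyl ring. Next to C3 stands C6, which bears one hydrogen. C6 is double-bonded to C8, and C8 is double-bonded to O4, so a ketene unit hangs on the ketone. The other molecule is trifluoroacetaldehyde: C9 bears one hydrogen and a trifluoromethyl group, and it is double-bonded to O5.

Which atoms can meet? Walk along the chain O2, C3, C6, C8: that is four atoms with two ends, O2 and C8. The aldehyde offers two atoms, C9 and O5. Now read the right-hand side. Two bonds form, O2-C9 and C8-O5, and a six-membered ring closes through O2, C3, C6, C8, O5 and C9. What happens to the bonds already there? C3-C6 rises to a double bond, and O2-C3, C6-C8 and C9-O5 each drop to a single bond. Does any bond break outright? None does: every atom of the two molecules stays in the product. O4 stays on C8 as a carbonyl oxygen, and C8 is now an ester carbon with O5 in the ring. C9 now carries O2 and O5 along with its hydrogen and its trifluoromethyl group, and it is a stereocentre, drawn as one configuration. The pentafluorophenyl ring stays attached to C3 and takes no part in the bond changes.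

Each number in a solvent rests on single points at the gas-phase geometries, in electronic energy at B3LYP-D3(BJ)/def2-SVP, and is set against the gas phase; the barrier is counted from the complex of the two partners; up to 0.5 kcal/mol counts as about the same. For this step the calculation finds a barrier of 6.8 kcal/mol in the gas phase. In acetonitrile the conductor-like model leaves the barrier unchanged to the tenth of a kcal/mol and SMD lowers it by 0.3 kcal/mol: both count as about the same as in the gas phase. In toluene the conductor-like model raises the barrier by 0.1 kcal/mol and SMD lowers it by 0.1 kcal/mol: both count as about the same as in the gas phase. In the conductor-like model the barrier comes out about the same in acetonitrile and in toluene: 0.1 kcal/mol apart. By charge is meant the IAO charge. The labelled atoms are O2 and C3 of the ketone, C6, C8 and O4 of the ketene unit, and C9 and O5 of the aldehyde: at them O2-C9 and C8-O5 form, C3-C6 rises to a double bond, and O2-C3, C6-C8 and C9-O5 each drop to a single bond. At the transition state the labelled atoms bear about as much charge, signs aside, as at the reactant end of the path. Of every 100 steps computed alike whose labelled atoms bear about as much charge, signs aside, at the transition state, acetonitrile in the conductor-like model lowers the barrier in 51, leaves it about the same in 33 and raises it in 16: this step is one of the 33 with about the same barrier; in SMD acetonitrile leaves this step's barrier about the same.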